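`Cc1cc(C2CCCC2)c[n:7][c:1]1[N:4]=[N+:8]=[N-:2]`

The azide group hangs on C1 of a pyridine ring, bonded through N4; N8 is its central nitrogen, with a formal plus charge, and N2 is its end, with a formal minus charge. C1 has the ring nitrogen N7 as one neighbour. Its other ring neighbour carries a methyl group, and the cyclopentyl group stands across the ring from C1.

What does the step do to these atoms? It is drawn as `Cc1cc(C2CCCC2)c[n:7][c:1]1[N:4]=[N+:8]=[N-:2]>>Cc1cc(C2CCCC2)c[n:7]2[c:1]1[n:4][n:8][n:2]2`. As drawn, from left to right, this step is an azide-tetrazole ring closure. The one bond drawn as new is N7-N2. The product carries a five-membered ring of four nitrogens and one carbon, fused to the six-membered ring.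

How high is the saddle point on the way there, and how far does that height depend on the way it is counted? The setting, unless another is named: electronic energy, ωB97M-V/def2-TZVP//B3LYP-D3(BJ)/def2-SVP, the gas phase, with a barrier measured from the reactant at its lowest located minimum. The calculation gives a 20.0 kcal/mol barrier at ωB97M-V/def2-TZVP//B3LYP-D3(BJ)/def2-SVP in the gas phase, in electronic energy, above the reactant at its lowest located minimum.

What happens to that height once vibrations enter the count? Zero-point energy is the vibrational energy that a molecule keeps even in its lowest vibrational state, and the bare electronic energy leaves it out. With that term, the step has a 19.4 kcal/mol barrier at ωB97M-V/def2-TZVP//B3LYP-D3(BJ)/def2-SVP in the gas phase, in electronic energy with zero-point energy, above the reactant at its lowest located minimum. Enthalpy brings an 18.9 kcal/mol barrier at ωB97M-V/def2-TZVP//B3LYP-D3(BJ)/def2-SVP in the gas phase, in enthalpy, above the reactant at its lowest located minimum. Free energy in the harmonic treatment brings a 19.3 kcal/mol barrier at ωB97M-V/def2-TZVP//B3LYP-D3(BJ)/def2-SVP in the gas phase, in free energy (harmonic, 1 atm), above the reactant at its lowest located minimum. The other standard state brings a 19.3 kcal/mol barrier at ωB97M-V/def2-TZVP//B3LYP-D3(BJ)/def2-SVP in the gas phase, in free energy (harmonic, 1 M), above the reactant at its lowest located minimum. A separate treatment of the low modes brings a 19.6 kcal/mol barrier at ωB97M-V/def2-TZVP//B3LYP-D3(BJ)/def2-SVP in the gas phase, in free energy (low modes after Grimme, 1 atm), above the reactant at its lowest located minimum. On the other standard state, that treatment brings a 19.6 kcal/mol barrier at ωB97M-V/def2-TZVP//B3LYP-D3(BJ)/def2-SVP in the gas phase, in free energy (low modes after Grimme, 1 M), above the reactant at its lowest located minimum.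

Does the height change when other levels are applied to the same geometries? The barrier in electronic energy above the reactant at its lowest located minimum in the gas phase, always with the saddle point and the minima on both sides as optimised at B3LYP-D3(BJ)/def2-SVP, comes to 20.3 kcal/mol at B3LYP-D3(BJ)/def2-SVP, 20.2 kcal/mol at B3LYP-D3(BJ)/def2-TZVP, 21.1 kcal/mol at M06-2X/6-31G(d), 20.5 kcal/mol at PBE0-D3(BJ)/def2-SVP and 20.0 kcal/mol at ωB97M-V/def2-TZVP. Set against the level of the geometries themselves, in electronic energy in the gas phase, the change from B3LYP-D3(BJ)/def2-SVP to B3LYP-D3(BJ)/def2-TZVP//B3LYP-D3(BJ)/def2-SVP moves the barrier, counted from the reactant at its lowest located minimum, by 0.1 kcal/mol: the two values count as about the same. Next, in electronic energy in the gas phase, the change from B3LYP-D3(BJ)/def2-SVP to M06-2X/6-31G(d)//B3LYP-D3(BJ)/def2-SVP moves the barrier, counted from the reactant at its lowest located minimum, by 0.8 kcal/mol: the two values count as about the same. Then, in electronic energy in the gas phase, the change from B3LYP-D3(BJ)/def2-SVP to PBE0-D3(BJ)/def2-SVP//B3LYP-D3(BJ)/def2-SVP moves the barrier, counted from the reactant at its lowest located minimum, by 0.2 kcal/mol: the two values count as about the same.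

Where does the step lead? The step has a -6.8 kcal/mol reaction energy at ωB97M-V/def2-TZVP//B3LYP-D3(BJ)/def2-SVP in the gas phase, in electronic energy, between the minima at the two ends of the path. It also has a -0.7 kcal/mol reaction energy at B3LYP-D3(BJ)/def2-SVP in the gas phase, in electronic energy, between the minima at the two ends of the path.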